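Which bonds have to be made and broken in `c1cc([C:6]([CH:10]=[C:8]=[O:4])=[O:7])ccn1.C[CH:9]=[O:3]>>C[C@H:9]1[O:7][C:6](c2ccncc2)=[CH:10][C:8](=[O:4])[O:3]1`, and what does the calculation give for this step and for a further step of its class?

O7-C9 and C8-O3 have to be made and, as drawn, no bond is lost outright: O7-C6, C9-O3 and C10-C8 each drop to a single bond, and C6-C10 rises to a double bond.

The step drawn here, read from left to right, is a [4+2] cycloaddition of an alpha-oxoketene with a carbonyl compound to a 1,3-dioxin-4-one.

The left side holds two molecules. `[O:4]=[C:8]=[CH:10][C:6](=[O:7])c1ccncc1` is the alpha-oxoketene, with C8 as its ketene carbon, double-bonded to both O4 and C10. C10 carries one hydrogen and links C8 to the ketone carbon C6, which bears O7 and a pyridine ring, attached at the ring carbon opposite the nitrogen. `C[CH:9]=[O:3]` is acetaldehyde, whose carbonyl carbon C9 carries a methyl group and one hydrogen, with O3 as its oxygen. The right side is one molecule, `C[C@@H:9]1[O:3][C:8](=[O:4])[CH:10]=[C:6](c2ccncc2)[O:7]1`, with a six-membered ring of C9, O7, C6, C10, C8 and O3. In it, C9 stands between the ring oxygens O7 and O3 and is a stereocentre, drawn as one enantiomer, with its methyl group and hydrogen attached. C6 carries the pyridine ring, and C8 carries O4 as a carbonyl oxygen outside the ring.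

One set of geometries, optimised at B3LYP-D3(BJ)/def2-SVP, serves both levels; each reaction energy is taken between the separate, relaxed molecules of the two sides; all energies are electronic energies in the gas phase. The reaction energy of this step is -34.6 kcal/mol at B3LYP-D3(BJ)/def2-SVP, -27.7 kcal/mol at B3LYP-D3(BJ)/def2-TZVP; the shift is +6.9 kcal/mol. Within the class, over 473 counted steps, the median shift is +7.6 kcal/mol and eight of ten fall between +6.4 kcal/mol and +9.2 kcal/mol; this step is among those counted and lies inside that span. For a further step of this class, its reaction energy at B3LYP-D3(BJ)/def2-SVP plus 7.6 kcal/mol stands for the one at B3LYP-D3(BJ)/def2-TZVP, give or take 1.6 kcal/mol, as far as that span reaches from the median; that margin is on the change of level alone. This step by the rule: -34.6 kcal/mol plus 7.6 kcal/mol comes to -27.0 kcal/mol; at B3LYP-D3(BJ)/def2-TZVP the calculation gives -27.7 kcal/mol, a gap of 0.7 kcal/mol, inside the margin.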